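Look first at what sits on the reacting atoms in `Fc1ccc([N:2]=[N+:8]=[N-:9])cc1.CC(=O)OC[C:1]#[C:6]C>>CC(=O)OC[c:1]1[n:2](-c2ccc(F)cc2)[n:8][n:9][c:6]1C`. On the alkyne, C1 carries a methylene group whose oxygen belongs to the ester group, and C6 carries a methyl group. On the azide, N2 carries a benzene ring with fluorine para to it, and N9 is the open end of the chain. Two bonds form, N2-C1 and N9-C6. The product holds a five-membered ring of three nitrogens and two carbons.

The step drawn here, read from left to right, is a 1,3-dipolar cycloaddition of an azide to an alkyne.

How high should the climb be? The forecaster reasoned that neither alkyne substituent would conjugate with the triple bond, so the frontier orbitals of the partners would stay wide apart. The forecaster judged the aryl azide a sluggish dipole. It reasoned that substituents on both alkyne ends would cost energy on approach. The forecaster concluded that each of these points should push the barrier up. On the energy released, the forecaster thought that two new carbon-nitrogen sigma bonds and the new ring should outweigh the pi bond lost from each partner. It expected a ring with substituents on both carbons to gain slightly less than one with a free carbon would.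

Now fix the convention: what follows is electronic energy at ωB97M-V/def2-TZVP on geometries from B3LYP-D3(BJ)/def2-SVP in the gas phase, with each barrier counted from the separated molecules, wherever nothing else is named. The calculation places this saddle point at a barrier of 17.4 kcal/mol at ωB97M-V/def2-TZVP//B3LYP-D3(BJ)/def2-SVP in the gas phase, in electronic energy, above the separated molecules. The blind forecast of 26.0 kcal/mol for the barrier in electronic energy above the separated molecules at ωB97M-V/def2-TZVP//B3LYP-D3(BJ)/def2-SVP in the gas phase lies 8.6 kcal/mol over the calculated value.

But which energy do you mean? Zero-point energy comes next, with a barrier of 18.2 kcal/mol at ωB97M-V/def2-TZVP//B3LYP-D3(BJ)/def2-SVP in the gas phase, in electronic energy with zero-point energy, above the separated molecules. Enthalpy brings a barrier of 17.8 kcal/mol at ωB97M-V/def2-TZVP//B3LYP-D3(BJ)/def2-SVP in the gas phase, in enthalpy, above the separated molecules. Free energy gives a barrier of 32.8 kcal/mol at ωB97M-V/def2-TZVP//B3LYP-D3(BJ)/def2-SVP in the gas phase, in free energy (harmonic, 1 atm), above the separated molecules. Treat the low modes after Grimme and you have a barrier of 33.0 kcal/mol at ωB97M-V/def2-TZVP//B3LYP-D3(BJ)/def2-SVP in the gas phase, in free energy (low modes after Grimme, 1 atm), above the separated molecules.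

The standard state of a free energy is the reference condition, a fixed pressure for a gas or a fixed concentration for dissolved species, at which every species is counted. Switch the standard state and you find a barrier of 30.9 kcal/mol at ωB97M-V/def2-TZVP//B3LYP-D3(BJ)/def2-SVP in the gas phase, in free energy (harmonic, 1 M), above the separated molecules. The low-mode treatment then gives a barrier of 31.1 kcal/mol at ωB97M-V/def2-TZVP//B3LYP-D3(BJ)/def2-SVP in the gas phase, in free energy (low modes after Grimme, 1 M), above the separated molecules.

From where do you count? The two partners can first form a complex, and that minimum is a starting point of its own. From it, the saddle point stands at a barrier of 25.3 kcal/mol at ωB97M-V/def2-TZVP//B3LYP-D3(BJ)/def2-SVP in the gas phase, in electronic energy, above the complex of the two partners. The same zero yields a barrier of 28.0 kcal/mol at ωB97M-V/def2-TZVP//B3LYP-D3(BJ)/def2-SVP in the gas phase, in free energy (harmonic, 1 M), above the complex of the two partners.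

Where does the step lead? The path has a -64.7 kcal/mol reaction energy at ωB97M-V/def2-TZVP//B3LYP-D3(BJ)/def2-SVP in the gas phase, in electronic energy, between the minima at the two ends of the path. The calculation also holds a -62.0 kcal/mol reaction energy at B3LYP-D3(BJ)/def2-SVP in the gas phase, in electronic energy, between the minima at the two ends of the path. Your last figure is a -73.2 kcal/mol reaction energy at ωB97M-V/def2-TZVP//B3LYP-D3(BJ)/def2-SVP in the gas phase, in electronic energy, between the separate, relaxed molecules of the two sides. The blind forecast of -57.0 kcal/mol for the reaction energy in electronic energy between the separate, relaxed molecules of the two sides at ωB97M-V/def2-TZVP//B3LYP-D3(BJ)/def2-SVP in the gas phase lies 16.2 kcal/mol over the calculated value.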